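Two bonds have to break in `C[C@]1([N+](=O)[O-])C[C@H:8]2[CH:1]=[CH:9][C@@H:7]1[C:5](=O)[O:2]2>>O=[C:5]=[O:2].C[C@]1([N+](=O)[O-])C[CH:8]=[CH:1][CH:9]=[CH:7]1`: C7-C5 and C8-O2. No bond between previously unbonded atoms has to form.

I read the reactant `C[C@]1([N+](=O)[O-])C[C@H:8]2[CH:1]=[CH:9][C@@H:7]1[C:5](=O)[O:2]2` atom by atom. C5 carries a carbonyl oxygen and is bonded to C7 and O2. O2 is bonded to C8. That two-atom bridge spans C7 and C8. C1 and C9 share the ring double bond, and they link C8 to C7. On the other side, a methylene and a quaternary carbon link C8 to C7 as well. That quaternary carbon carries the methyl group and the nitro group. The carbon ring of the reactant is six-membered.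

On the right I see `O=[C:5]=[O:2]` and `C[C@@]1([N+](=O)[O-])[CH:7]=[CH:9][CH:1]=[CH:8]C1`. C5 and O2 leave as carbon dioxide. The methyl and nitro groups stay on the ring. The drawing asks for further changes. O2-C5 rises to a double bond. C7-C9 rises to a double bond. C1-C8 rises to a double bond. C9-C1 drops to a single bond.

The step drawn here, read from left to right, is a retro-Diels-Alder loss of carbon dioxide from the bicyclic adduct of a 2-pyrone and an alkene.

Now I commit to following the path from the reactant end. My terms come before any number. Read every energy as electronic energy at B3LYP-D3(BJ)/def2-SVP in the gas phase unless the sentence names something else, and every barrier as measured from the minimum at the reactant end of the path. Bond orders are Wiberg bond orders in the IAO basis.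

I start with C7-C5 and C8-O2. 4% of the way along the stretch of the path in which the bonds change the electronic energy at B3LYP-D3(BJ)/def2-SVP in the gas phase lies 7.7 kcal/mol above the minimum at the reactant end of the path; C7-C5 measures 1.54 Å (bond order 0.91), C8-O2 measures 1.64 Å (0.80).

Where does the transition state lie? The transition state comes at 51% of the stretch of the path in which the bonds change.

How high is it? The calculation gives a 30.7 kcal/mol barrier in electronic energy above the minimum at the reactant end of the path at B3LYP-D3(BJ)/def2-SVP in the gas phase. Beside it stands a 37.9 kcal/mol barrier in electronic energy above the minimum at the reactant end of the path at ωB97M-V/def2-TZVP//B3LYP-D3(BJ)/def2-SVP in the gas phase.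

What are C7-C5 and C8-O2 like at that point? 51% of the way along the stretch of the path in which the bonds change the electronic energy at B3LYP-D3(BJ)/def2-SVP in the gas phase lies 30.7 kcal/mol above the minimum at the reactant end of the path; C7-C5 measures 1.79 Å (bond order 0.59), C8-O2 measures 2.20 Å (0.26).

How far have the two breaking bonds come at the transition state? Early or late is judged here by the bond orders: on average the two breaking bonds have come 54% of their way at the transition state (early under 40%, late over 60%), which makes it central; the place on the way, in per cent of the stretch, is a second measure.

Do C7-C5 and C8-O2 change together, or one after the other? Along the path C7-C5 lags behind C8-O2.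

At what point has each bond made half of its change? C8-O2 reaches half of its change at 37% of the stretch of the path in which the bonds change, and C7-C5 reaches half of its change at 59% of that stretch.

Along the path the bonds change in one stage.

Next I check C7-C5 and C8-O2 once more. 98% of the way along the stretch of the path in which the bonds change the electronic energy at B3LYP-D3(BJ)/def2-SVP in the gas phase lies 10.5 kcal/mol above the minimum at the reactant end of the path; C7-C5 measures 2.36 Å (bond order 0.09), C8-O2 measures 2.55 Å (0.02). The point at 98% of that stretch is not the path's end: its energy stands 19.2 kcal/mol above the minimum at the product end of the path. The drawn step has a reaction energy in electronic energy between the minima at the two ends of the path at B3LYP-D3(BJ)/def2-SVP in the gas phase that comes to -8.7 kcal/mol.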